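Read the groups off the drawing before anything else: `COc1ccccc1[C:4]1=[CH:7][C@@H:3](C)[O:8][C:5](=O)[CH2:6]1>>COc1ccccc1[C:4](/[CH:7]=[CH:3]/C)=[CH2:6].O=[C:5]=[O:8]`. Start at C4, a ring carbon that carries a phenyl ring, and that phenyl ring has a methoxy group ortho to the point of attachment. C4 is double-bonded to C7, which bears one hydrogen and no other group. The neighbour of C7 is C3, which carries a methyl group and a hydrogen and is a stereocentre as drawn. C3 is also bonded to O8, the ring oxygen. O8 is bonded to C5, the carbonyl carbon, whose doubly bonded oxygen stands outside the ring. C5 is bonded to C6, a methylene group, and C6 is bonded to C4. Counted round, the ring of the reactant has six atoms, five carbons and one oxygen. On the other side of the arrow stand the diene `[CH2:6]=[C:4](/[CH:7]=[CH:3]/C)c1ccccc1OC` and carbon dioxide, `O=C=O`. The diene keeps the methoxyphenyl group on C4 and the methyl group on C3. As drawn, from left to right, this step is a retro-hetero-Diels-Alder loss of carbon dioxide from a 3,6-dihydro-2-pyranone to a diene.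

Now the account of the bonds, atom by atom. Two bonds break, and they are C6-C5 and C3-O8. When C6-C5 breaks, the carbonyl carbon parts from the methylene group. When C3-O8 breaks, O8 stays on C5 and parts from the carbon that bears the methyl group. The piece that leaves is C5 with its two oxygens: O8-C5 rises to a double bond, and the carbonyl oxygen keeps its double bond to C5, which gives carbon dioxide. What stays behind is a chain of four carbons, C6, C4, C7 and C3. In that chain C6-C4 rises to a double bond, which makes C6 a methylene end. C7-C3 rises to a double bond as well, and C4-C7 drops to a single bond. C3 is no stereocentre in the diene. No hydrogen moves in this step: C6 keeps its two, and C7 and C3 keep one each. How far have C6-C5 and C3-O8 come at the saddle point, and where does that put this step among others of its kind?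

Energies are electronic, at B3LYP-D3(BJ)/def2-SVP in the gas phase, counted from the minimum at the reactant end of the path; how far a bond has come means the share made of its change in Wiberg bond order between the path's two ends. 30.5 kcal/mol is the barrier, +0.9 kcal/mol the reaction energy. At the saddle point C6-C5 measures 1.68 Å (bond order 0.72) and C3-O8 measures 2.27 Å (bond order 0.23). There the two breaking bonds have come 50% of their way on the mean; in its class, 494 steps computed alike, the median is 53% and eight of ten lie between 50% and 56%: this step lies at the lower edge of that span, within a point of its end. Cut in two at their median reaction energy, -0.4 kcal/mol, these steps stand so: the half with the lower reaction energies has its saddle points at a median of 53%, the other half at 54%: within a point of each other: in this class the two halves do not part; this step is of the half with the higher reaction energies. Beside two other classes computed alike, from the most downhill on, each with its median reaction energy and the median of how far the bonds have come at its saddle points: 54 steps of the kind a [2+2] cycloaddition of a ketene with an alkyne to a cyclobutenone: -40.7 kcal/mol, 36%; 144 steps of the kind a Chapman rearrangement: -18.8 kcal/mol, 46%; this step's own class, 494 steps: -0.4 kcal/mol, 53%. Over the steps of this step's class the bond in C6-C5's place is the further along at the saddle point in 0 of every 100, the one in C3-O8's place in 100; in 0 the two are level or no call can be made; in this step C3-O8 is the further along. Eight of ten or more of the steps of this step's class keep within 3 points of its median; allow for as much on a next step of the class.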